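`C[C@H:7](O)[C:6](=O)[N:3]=[C:9](N)N`

Off the drawing: C7 bears a methyl, a hydroxyl and one hydrogen, C6 a carbonyl oxygen, C9 two amino groups. The step as drawn: `C[C@H:7](O)[C:6](=O)[N:3]=[C:9](N)N>>C[C@H:7](O)[C:9](N)(N)[N:3]=[C:6]=O`. The class of this step gathers steps that start from one molecule, drawn from two public data sets and recomputed at one level, in each of which, as here, a carbon-carbon bond forms, a carbon-carbon bond breaks, a carbon-nitrogen single bond becomes a double bond and a carbon-nitrogen double bond becomes a single bond. The sorting looks at the changing bonds and at which of them share an atom, at nothing beyond in the molecule; the members hold up to 10 non-hydrogen atoms.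

The reactant is one open-chain molecule, an acylguanidine. Along its chain, C7 is joined to C6, C6 is joined to N3 by a single bond, and N3 is joined to C9 by a double bond. C7 is a stereocentre as drawn, and C9 is the guanidine carbon, with three nitrogens on it. C7 and C9 have no bond between them in the reactant: they stand at the two ends of the chain C7, C6, N3, C9. In the step, C7-C6 breaks and C7-C9 forms, C6-N3 rises to a double bond and C9-N3 drops to a single bond. At the saddle point the reacting atoms C7, C6, N3 and C9 form a ring of four atoms. New in the product is an isocyanate group, where C6 bears N3 and the oxygen alone, and C9 now has four single bonds, to C7, N3 and the two amino groups.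

In this class one molecule passes through the saddle point; level, geometries and harmonic frequencies: B3LYP-D3(BJ)/def2-SVP, gas phase; both barriers count from the minimum at the reactant end of the path. The zero-point energy is the vibrational energy left at absolute zero; the saddle point's share less the starting point's is added to the electronic barrier. This step's barrier goes from 61.0 kcal/mol in electronic energy to 58.9 kcal/mol with zero-point energy: by -2.1 kcal/mol. Four in five of 139 counted steps of the class show a correction from -3.7 kcal/mol to -1.7 kcal/mol, median -2.6 kcal/mol; this step's correction lies inside that range. For a further step of the class: its electronic barrier less 2.6 kcal/mol, margin 1.1 kcal/mol: enough in at least four of five counted steps. For this step the median correction gives 58.4 kcal/mol, the computed barrier 58.9 kcal/mol: a gap of 0.5 kcal/mol, inside the margin.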